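`[CH:3]#[N+:5][CH2-:7].CC(C)(C)OC[C:2]#[CH:9]>>CC(C)(C)OC[C:2]1=[CH:9][CH2:7][N:5]=[CH:3]1`

`[CH:3]#[N+:5][CH2-:7].c1ccc(CC[C:2]#[CH:9])cc1>>c1ccc(CC[C:2]2=[CH:9][CH2:7][N:5]=[CH:3]2)cc1`

As drawn, from left to right, either reaction is a 1,3-dipolar cycloaddition of a nitrile ylide to an alkyne.

A single group separates the two structures: the tert-butoxy member has a tert-butoxy group where the benzyl member has a benzyl group. Each group stands on a methylene carbon that is bonded to C2 of a terminal alkyne, so the changed group sits next to the atom adjacent to C2 and holds no reacting atom itself. The tert-butoxy group is joined to that methylene through its oxygen, and the benzyl group through its own methylene, which carries a phenyl ring. The other alkyne carbon, C9, carries a hydrogen. The ylide is the same in both members: a chain of C3, N5 and C7, in which C3 bears one hydrogen and a triple bond to N5, N5 has a formal positive charge, and C7 is a methylene carbon with a formal negative charge. Two bonds form, C3-C2 and C7-C9, and none breaks as drawn. C2-C9, triple in the alkyne, is a double bond in the product, and the carbon-nitrogen triple bond of the ylide is a double bond there as well. Each product is neutral, with a five-membered ring of C2, C9, C7, N5 and C3, and C2 keeps its side chain.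

For either member a barrier is the height above the separated molecules; one set of geometries, from the gas phase, serves both media; which barrier is the lower is said only for gaps over 1.0 kcal/mol; electronic energy and the level B3LYP-D3(BJ)/def2-SVP apply to every barrier here.

The tert-butoxy member's barrier stands at 4.9 kcal/mol and the benzyl member's at 5.4 kcal/mol in the gas phase; at 0.5 kcal/mol apart the two are too close to call.

In a conductor-like polarizable continuum model of acetonitrile one finds a barrier of 6.8 kcal/mol for the tert-butoxy member and of 8.7 kcal/mol for the benzyl member: the two lie 1.9 kcal/mol apart, and the tert-butoxy member has the lower barrier.

The change from the gas phase to the conductor-like model of acetonitrile moves the tert-butoxy member's barrier by +1.9 kcal/mol and the benzyl member's by +3.3 kcal/mol: the gap (the benzyl member's barrier less the tert-butoxy member's) goes from +0.5 kcal/mol to +1.9 kcal/mol and so moves by 1.4 kcal/mol.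

With 164 pairs of 191 reactions of this class counted, the same change of medium moves a barrier by 1.8 kcal/mol in the median and a pair's gap by 0.5 kcal/mol, sizes without sign; eight of ten gaps move by 0.9 kcal/mol or less; the order that is called in the gas phase, in 113 pairs, stands in the conductor-like model of acetonitrile in 104, is turned round in none and is too close to call in 9; this pair is among those counted.

Where a further pair of the class comes in, the estimate of the gap in the conductor-like model of acetonitrile is the gap in the gas phase, to within 0.9 kcal/mol in eight cases of ten; a single barrier is another matter: its median move, 1.8 kcal/mol, is at least twice the gap's, 0.5 kcal/mol; none of these numbers says how accurate the continuum model is.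

The gap of this pair moves by 1.4 kcal/mol, which lies beyond the 0.9 kcal/mol that covers eight cases of ten; and an order that cannot be called in the gas phase is called in the conductor-like model of acetonitrile: the lower barrier is the tert-butoxy member's.

How often such an estimate holds was counted on some computed cases of the class; for further cases it may hold less often.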